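`C/[C:3](N)=[NH+:4]\[C-:1](C)N.[CH4:8]`

A methyl group and an amino group sit on C3, and the same pair sits on C1, with N4 joined to both carbons, in the reaction as drawn: `C/[C:3](N)=[NH+:4]\[C-:1](C)N.[CH4:8]>>C[C:3](N)([NH:4][CH:1](C)N)[CH3:8]`. The steps of one class all share one pattern of changing bonds between the same elements; in this step a carbon-carbon bond forms, a carbon-hydrogen bond forms, a carbon-hydrogen bond breaks and a carbon-nitrogen double bond becomes a single bond; the members are steps that start from two molecules, taken from a public data set and computed anew. Membership goes by the changing bonds and by which of them share an atom, not by what else the molecules bear; the largest member has 9 non-hydrogen atoms.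

What is each molecule? The partner with the formal charges, `C/[C:3](N)=[NH+:4]\[C-:1](C)N`, is an open chain through C3, N4 and C1. C3 is joined to N4 by a double bond, N4 bears one hydrogen and the positive charge, and C1 bears the negative charge. The other partner, `[CH4:8]`, is methane, with C8 as its carbon and H8 as one of its four hydrogens.

Which bonds change between these atoms? C8-H8 breaks, and methane is parted into two pieces. H8 goes to C1, where C1-H8 forms. C8 goes to C3, where C3-C8 forms. C3-N4 drops to a single bond.

What is new in the product, `C[CH:1](N)[NH:4][C:3](C)([CH3:8])N`? C3 now bears two methyl groups, its amino group and N4. C1 now bears the former H8 beside its methyl group, its amino group and N4. N4 is now a neutral nitrogen, and C1 has lost its negative charge.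

Electronic energies in the gas phase, barriers from the separated molecules; both levels on geometries from B3LYP-D3(BJ)/def2-SVP.

The barrier of this step: 30.5 kcal/mol at M06-2X/def2-TZVP; 28.9 kcal/mol at ωB97M-V/def2-TZVP; the move, -1.6 kcal/mol. In its class, 54 steps computed alike, the same change comes to -1.4 kcal/mol in the median and to between -2.1 kcal/mol and -0.5 kcal/mol in eight of ten: this step lies inside that span. For a next step computed alike expect the barrier at ωB97M-V/def2-TZVP within 0.9 kcal/mol of its barrier at M06-2X/def2-TZVP plus the class's median: the sum lay that near in eight of ten or more of the steps counted. Taken as it is, this step's barrier at M06-2X/def2-TZVP misses the one at ωB97M-V/def2-TZVP by 1.6 kcal/mol; once the median is added the distance is 0.2 kcal/mol (the sum: 29.1 kcal/mol): within the allowance. This step is itself among the 54 steps counted.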